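One drawing to start from: `COC1=[CH:6][C@@:1]2(C3OCCO3)[N:2]=[N:5][C@@H:3]1[N:4]=[N:8]2>>COc1[cH:3][n:5][n:2][c:1](C2OCCO2)[cH:6]1.[N:8]#[N:4]`.

The forecaster thought first of the driving force. It judged that force enormous. The forecaster reasoned that dinitrogen was a very stable small molecule. It pictured two bridgehead carbons held across a short nitrogen bridge, in a bicycle that should open readily. It expected the residue to gain an aromatic ring. The forecaster concluded that the transition state should be early. It expected both breaking bonds to be stretched only in moderation, and it expected a low barrier.

As drawn, from left to right, this step is a retro-Diels-Alder loss of dinitrogen from the bicyclic adduct of an azine and an alkyne.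

Now I read the drawing myself. C1 carries the dioxolane ring and is bonded to N2, N8 and C6. C3 carries a hydrogen and is bonded to N4 and N5. N4 and N8 form the bridge between C1 and C3. The six-membered ring holds C1, N2, N5, C3, the methoxy-bearing carbon and C6. N2 and N5 are drawn with a double bond between them. Two bonds break, C3-N4 and N8-C1. The bridge leaves as dinitrogen, and the six-membered ring stays behind.

The forecaster judged the two breaking bonds unequal. It reasoned that C1 was quaternary and that its bond to N8 would be the weaker one. It expected N8-C1 to be the longer bond at the transition state. The forecaster guessed one number for each length and one for the barrier.

Now the calculation. I start with the bond at C3. The optimised reactant has a C3-N4 distance of 1.52 Å at the reactant end of the path. The saddle point has a C3-N4 distance of 1.68 Å at the transition state. The forecast of 1.95 Å for C3-N4 came out 0.27 Å too long.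

Then the bond at C1. The optimised reactant has an N8-C1 distance of 1.53 Å at the reactant end of the path. The saddle point has an N8-C1 distance of 1.68 Å at the transition state. The forecast of 2.05 Å for N8-C1 came out 0.37 Å too long.

I set the two side by side: C3-N4 at the transition state, 1.68 Å, and N8-C1, 1.68 Å, are about the same. What motion carries the system over the saddle? The saddle point has a single imaginary frequency of 405i cm-1. In that motion, of the stretching of the two breaking bonds in the imaginary mode, C3-N4 makes up 53%, and of the stretching of the two breaking bonds in the imaginary mode, N8-C1 makes up 47%.

Lengths alone do not finish the job, and I need a second measure. The charges are IAO charges and the bond orders are of Wiberg's kind, in the IAO basis, at B3LYP-D3(BJ)/def2-SVP. How far have the bonds come? For the two breaking bonds the saddle point has a C3-N4 bond order of 0.72 at the transition state and an N8-C1 bond order of 0.70. The departing pair shows an N4-N8 bond order of 2.20. Around the ring I read a C3-N5 bond order of 1.06, a C1-N2 bond order of 1.04 and a C1-C6 bond order of 1.07. Between the two ring nitrogens I read an N2-N5 bond order of 1.80.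

I turn those values into progress. C3-N4 stands at 21% of its change in bond order, and N8-C1 stands at 22% of its change in bond order. On average the two breaking bonds stand at 21% of their change in bond order. At the transition state, N8-C1 and C3-N4 are about equally far along. The calculation also reports a synchronicity of 0.98 at the transition state. Along the path N8-C1 and C3-N4 change together, and the path has a single stage. The blind forecast that the transition state would be early holds: the transition state is early.

What about charge on the departing nitrogens? The calculation places a charge of -0.08 e on N4 at the reactant end of the path and a charge of -0.05 e on N4 at the transition state. Its partner in the bridge carries a charge of -0.08 e on N8 at the reactant end of the path and a charge of -0.05 e on N8 at the transition state. The carbon that holds the dioxolane ring carries a charge of 0.11 e on C1 at the reactant end of the path and a charge of 0.11 e on C1 at the transition state.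

Last come the energies, and I fix the terms before I touch one. The level is ωB97M-V/def2-TZVP//B3LYP-D3(BJ)/def2-SVP in the gas phase, the energies are given in free energy (low modes after Grimme, 1 M) and a barrier is counted from the reactant at its lowest located minimum, unless something else is named. I take the whole step at once. Between its two ends the calculation gives a reaction energy of -74.0 kcal/mol between the separate, relaxed molecules of the two sides, in free energy (low modes after Grimme, 1 M) at ωB97M-V/def2-TZVP//B3LYP-D3(BJ)/def2-SVP in the gas phase.

Next I try a surrounding medium. Going from the gas phase to the SMD (solvation model based on density) continuum model of acetonitrile at B3LYP-D3(BJ)/def2-SVP, in electronic energy, moves the barrier, counted from the reactant at its lowest located minimum, by 0.3 kcal/mol: the two values count as about the same. Going from the gas phase to the SMD (solvation model based on density) continuum model of toluene at B3LYP-D3(BJ)/def2-SVP, in electronic energy, moves the barrier, counted from the reactant at its lowest located minimum, by 0.2 kcal/mol: the two values count as about the same.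

One question remains. How high is the climb? On the geometries optimised at B3LYP-D3(BJ)/def2-SVP, the saddle point's and those of the minima on both sides, the barrier in free energy (low modes after Grimme, 1 M) above the reactant at its lowest located minimum in the gas phase comes to 0.4 kcal/mol at B3LYP-D3(BJ)/def2-SVP, 0.1 kcal/mol at B3LYP/6-31G(d), 0.9 kcal/mol at M06-2X/def2-TZVP, 1.9 kcal/mol at ωB97X-D/def2-SVP and 1.4 kcal/mol at ωB97M-V/def2-TZVP. The blind forecast of 8.0 kcal/mol for the barrier in free energy (low modes after Grimme, 1 M) above the reactant at its lowest located minimum at ωB97M-V/def2-TZVP//B3LYP-D3(BJ)/def2-SVP in the gas phase came out 6.6 kcal/mol too high.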